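In `C[SiH:1](C)[CH2:2]/[CH:4]=[CH:6]/c1cc(F)cc(F)c1>>C[SiH:1](C)[C@H:6](c1cc(F)cc(F)c1)[CH:4]=[CH2:2]`, the silicon atom Si1 bears two methyl groups and one hydrogen, and its fourth bond runs to the methylene carbon C2. As drawn, from left to right, this step is a 1,3-silyl shift of an allylsilane. C2 carries two hydrogens and is joined to C4, a carbon with one hydrogen. C4 is doubly bonded to C6, which bears one hydrogen and an aryl group, a phenyl ring with fluorine atoms at both meta positions. Across the C4-C6 double bond, C2 and the aryl group are drawn trans. Silicon therefore stands on the saturated end of the three-carbon unit and the aryl group on its opposite end, and Si1 and C6 are linked through C2 and C4. Reactant and product are neutral isomers, with the same atoms and the same hydrogens on each carbon. Silicon changes its carbon partner within the unit: Si1-C6 forms and Si1-C2 breaks. In the same step, C2-C4 rises to a double bond and C4-C6 drops to a single bond. The two methyl groups and the hydrogen stay on Si1, and the fluorinated ring stays on C6 and takes part in none of these bond changes. The product `[CH2:2]=[CH:4][C@@H:6](c1cc(F)cc(F)c1)[SiH:1](C)C` has a terminal methylene at C2, and its C6 carries silicon, the aryl group, one hydrogen and C4, four different groups that make C6 a stereocentre as drawn. Counted from the reactant at its lowest located minimum: electronic energies, gas phase, geometries from B3LYP-D3(BJ)/def2-SVP throughout. This step's barrier reads 47.5 kcal/mol at B3LYP-D3(BJ)/def2-SVP and 47.1 kcal/mol at ωB97M-V/def2-TZVP, a move by -0.4 kcal/mol. Eight of ten of the 34 steps of its class computed alike show a move between -2.7 kcal/mol and -0.1 kcal/mol, with a median of -1.7 kcal/mol: this step lies inside that span. In eight of ten or more of these steps the class's median, added to the barrier at B3LYP-D3(BJ)/def2-SVP, gave the barrier at ωB97M-V/def2-TZVP to within 1.6 kcal/mol: on a next step of the class computed alike allow for that much. For this step too the sum came within the allowance: 45.8 kcal/mol, 1.3 kcal/mol from its barrier at ωB97M-V/def2-TZVP.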